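The bonds to be made in `N#Cc1cccc([N:6]=[N+:7]=[N-:1])c1.C[C:5]#[CH:9]>>C[c:5]1[n:6](-c2cccc(C#N)c2)[n:7][n:1][cH:9]1` are N6-C5 and N1-C9, and none is drawn as broken. The step drawn here, read from left to right, is a 1,3-dipolar cycloaddition of an azide to an alkyne. The azide is a chain of three nitrogens on a benzene ring: N6 carries the ring, the middle atom N7 has a formal positive charge, and the terminal atom N1 has a formal negative charge. The same benzene ring carries a cyano group meta to the azide. The alkyne is propyne, with C5 and C9 joined by the triple bond; C5 carries a methyl group and C9 a hydrogen. The pairing as drawn joins the aryl-bearing end of the azide, N6, to the methyl-bearing carbon C5, and the terminal nitrogen N1 to the hydrogen-bearing carbon C9. The two new bonds close a five-membered ring of three nitrogens and two carbons, in which N6 bears the cyanophenyl group, C5 the methyl group and C9 its hydrogen. In this class two molecules meet at the saddle point; its barriers here are measured from the separated molecules, at B3LYP-D3(BJ)/def2-SVP, gas phase, on that level's own geometries and harmonic frequencies. Vibrations keep half a quantum each even at absolute zero: the zero-point energy; its change on the way to the saddle point goes into the barrier. +0.9 kcal/mol: that is the correction of this step, whose barrier is 13.7 kcal/mol in electronic energy and 14.6 kcal/mol with zero-point energy. 177 steps counted for the class: a median correction of +0.7 kcal/mol, four in five between +0.5 kcal/mol and +0.9 kcal/mol; this step's correction lies at the upper end of that range. On a further step of the class add 0.7 kcal/mol to the electronic barrier and keep a margin of 0.2 kcal/mol: that held in at least four of five counted steps. Here: 14.4 kcal/mol by the sum, 14.6 kcal/mol by the calculation: 0.2 kcal/mol apart, inside the margin.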